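Let us start with what stands on the board. The reactant is `C[C:1](C)=[C:4](N)[N+:6]#[C:7][O-]`, the product `C[C:1]1(C)[C:7](=O)[N:6]=[C:4]1N`. C1 is an alkene carbon that carries two methyl groups. Its partner in the double bond, C4, carries an amino group and is also joined to N6. N6 is drawn with a positive formal charge and a triple bond to C7, and C7 holds an oxygen drawn with a negative formal charge. So we have a chain of four reacting atoms, C1, C4, N6 and C7, with C1 at one end and C7 at the other.

In the product these two ends are joined. The bond C1-C7 forms, so a ring of four atoms closes, and C1 becomes a ring carbon that still holds both methyl groups. Along the chain the drawn bonds shift. C4-C1 drops to a single bond. C4-N6 rises to a double bond, and N6-C7 drops from a triple bond to a single bond. The oxygen on C7 ends as a carbonyl oxygen, and the formal charges are gone from the drawing. The amino group stays on C4 throughout.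

What do we want to know? How high is the climb? Where on the path does the transition state lie? How does the path run, in one piece or with a halt on the way? And how far has the ring bond come at the two ends of the stretch we follow?

Two conventions, before we read anything off. For the bonds, by bond order is meant the Wiberg bond order in the IAO basis. For the energies, barriers are counted from the minimum at the reactant end of the path; unless something else is named they are given in electronic energy, in the gas phase, at B3LYP-D3(BJ)/def2-SVP.

We begin at the reactant end and look at the gap between the two chain ends, the dimethyl carbon and the carbon that bears the oxygen. The calculation gives that at 2% of the stretch of the path in which the bonds change the electronic energy at B3LYP-D3(BJ)/def2-SVP in the gas phase is 25.0 kcal/mol above the minimum at the reactant end of the path, with C1-C7 at 2.39 Å (bond order 0.10).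

Now the top of the path. The calculation gives a barrier of 30.5 kcal/mol in electronic energy above the minimum at the reactant end of the path at B3LYP-D3(BJ)/def2-SVP in the gas phase. Beside it we write a barrier of 27.3 kcal/mol in electronic energy above the minimum at the reactant end of the path at ωB97M-V/def2-TZVP//B3LYP-D3(BJ)/def2-SVP in the gas phase. As for its place, the transition state lies at 30% of the stretch of the path in which the bonds change, and judged by how far the bond changes have come, the transition state is early.

How does the ring bond stand relative to that place? According to the calculation, C1-C7 is half changed at 39% of the stretch of the path in which the bonds change. On the course as a whole, the path has a single stage.

What remains is the product end. There we look at the same pair of atoms again, now as two neighbours in the four-membered ring, and we ask what length and what bond order the new ring bond has reached, and where the energy stands. The calculation gives that at 98% of the stretch of the path in which the bonds change the electronic energy at B3LYP-D3(BJ)/def2-SVP in the gas phase is 14.7 kcal/mol above the minimum at the reactant end of the path, with C1-C7 at 1.64 Å (bond order 0.83).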